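What do people mean by "the barrier" of this step, when one saddle point seems to carry several numbers?

Start with what is drawn: `CC/[CH:6]=[N+:1](/C)[O-:9].FC(F)(F)[N:4]=[CH2:2]>>CC[C@H:6]1[N:1](C)[O:9][CH2:2][N:4]1C(F)(F)F`. In the left-hand molecule, C6 carries an ethyl group and one hydrogen and is double-bonded to N1. N1 carries a methyl group and a positive formal charge, and it is bonded to O9, which has a negative formal charge. In the right-hand molecule, N4 carries the trifluoromethyl group and is double-bonded to C2, a methylene end. Two bonds form, C6-N4 and O9-C2. C6-N1 drops to a single bond, and N4-C2 drops to a single bond. The product is a ring of five atoms.

The step drawn here, read from left to right, is a 1,3-dipolar cycloaddition of a nitrone to an imine.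

Now your question splits in two. Which kind of energy is meant, and from which zero is it counted? Let us fix a reference. What follows is electronic energy at ωB97M-V/def2-TZVP on geometries from B3LYP-D3(BJ)/def2-SVP in the gas phase, with each barrier counted from the separated molecules, wherever nothing else is named.

On that footing the step has a barrier of 2.3 kcal/mol in electronic energy above the separated molecules at ωB97M-V/def2-TZVP//B3LYP-D3(BJ)/def2-SVP in the gas phase. Zero-point energy comes next, with a barrier of 3.9 kcal/mol in electronic energy with zero-point energy above the separated molecules at ωB97M-V/def2-TZVP//B3LYP-D3(BJ)/def2-SVP in the gas phase. Enthalpy is the following kind, and the calculation places a barrier of 3.3 kcal/mol in enthalpy above the separated molecules at ωB97M-V/def2-TZVP//B3LYP-D3(BJ)/def2-SVP in the gas phase. For free energy, the step shows a barrier of 16.6 kcal/mol in free energy (harmonic, 1 atm) above the separated molecules at ωB97M-V/def2-TZVP//B3LYP-D3(BJ)/def2-SVP in the gas phase.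

What about the soft vibrations? The treatment of low modes after Grimme puts each vibration's entropy between that of a harmonic oscillator and that of a free rotor, the softer the vibration the closer to the rotor, while zero-point energy and enthalpy stay harmonic. With that treatment the step has a barrier of 17.5 kcal/mol in free energy (low modes after Grimme, 1 atm) above the separated molecules at ωB97M-V/def2-TZVP//B3LYP-D3(BJ)/def2-SVP in the gas phase.

The standard state is the next choice. The harmonic treatment then gives a barrier of 14.7 kcal/mol in free energy (harmonic, 1 M) above the separated molecules at ωB97M-V/def2-TZVP//B3LYP-D3(BJ)/def2-SVP in the gas phase. The Grimme treatment gives a barrier of 15.6 kcal/mol in free energy (low modes after Grimme, 1 M) above the separated molecules at ωB97M-V/def2-TZVP//B3LYP-D3(BJ)/def2-SVP in the gas phase.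

Is there a second place to start the count? From there, the calculation has a barrier of 11.4 kcal/mol in electronic energy above the complex of the two partners at ωB97M-V/def2-TZVP//B3LYP-D3(BJ)/def2-SVP in the gas phase. The free energy from the same start comes out as a barrier of 13.1 kcal/mol in free energy (low modes after Grimme, 1 atm) above the complex of the two partners at ωB97M-V/def2-TZVP//B3LYP-D3(BJ)/def2-SVP in the gas phase.

How far apart do the two zeros lie? Counted from the complex of the two partners the barrier in electronic energy at B3LYP-D3(BJ)/def2-SVP in the gas phase is 12.4 kcal/mol higher than counted from the separated molecules. One caution: in a basis of this size each partner borrows the other's basis functions once the two are close, which lowers the complex and the transition state by a few kcal/mol against the separated molecules (basis-set superposition).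

Where does the step lead? The step has a -21.6 kcal/mol reaction energy in electronic energy between the minima at the two ends of the path at ωB97M-V/def2-TZVP//B3LYP-D3(BJ)/def2-SVP in the gas phase. The path shows a -16.8 kcal/mol reaction energy in electronic energy between the minima at the two ends of the path at B3LYP-D3(BJ)/def2-SVP in the gas phase.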